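How high is the barrier that a fluorophenyl ring must cross as it turns against the ring system that carries it? The molecule is this one: `[cH:2]1ccc[c:5]([c:1]1-[c:3]1[n:9]c2CN(C(C(C)(C)N)=O)CCn2[c:6]1[NH:4]c1ccc(cc1)F)[F:7]`. The geometries and energies were obtained with the neural network potential OrbMol v2. Its core is a five-membered ring with two nitrogens, fused to a six-membered ring that holds an amide nitrogen. The acyl group on that nitrogen ends in a carbon bearing two methyl groups and an amino group, and it lies away from the moving part. Within the five-membered ring, C3 sits between N9 and C6, and C6 carries N4, an amino nitrogen that continues to a para-fluorophenyl ring. The moving part is the bond C1-C3, which joins the fluorophenyl ring to C3. No bond forms or breaks: this is a rotation around the bond between two aromatic rings, through the plane. Of the four atoms beside the axis, C2 bears a hydrogen, C5 bears a fluorine, N9 is bare and C6 bears a nitrogen substituent. Going through the plane brings C5 past N9 and C2 past C6. The drawing leaves several questions open. How far from one common plane do the rings lie at each end of the path, and how flat do they become at the top? Does the axis bond change as the rings turn, and does the angle at C3 open? How near do the passing atoms come on each edge? Does the finish lie above the outset? The shape is followed through three points: at the outset, at the top, at the finish. The twist of one ring against the other moves from about 45° through 4° at the top to about 50°. The dihedral angle C5-C1-C3-C6 measures 176° at the top. C1-C3 stays at 1.47 Å throughout. The angle C1-C3-C6 moves from 126° at the outset to 128° at the top and to 127° at the finish. The two edges of the moving part are read in turn. On the edge where C5 faces N9, the closest contact at the top is F7···N9 at 2.67 Å. Where C2 passes C6, the nearest approach is H2···N4 at 2.33 Å. The potential was trained to match ωB97M-V in def2-TZVPD. All energies along the path share one reference. The zero is the first minimum, in gas-phase electronic energy. The passage through the plane carries a 3.1 kcal/mol barrier. The path began from a single initial conformer. The step ends 1.4 kcal/mol above its start. The same profile gives a barrier of 1.7 kcal/mol for the way back. Only this passage was computed, not the one that brings C5 past C6.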